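My first line is the drawn step: `C/[CH:5]=[CH:3]\[CH:4]=[CH2:6].Clc1ccccc1[CH:2]=[O:7]>>C[C@@H:5]1[CH:3]=[CH:4][CH2:6][O:7][C@H:2]1c1ccccc1Cl`.

The forecaster reasoned at once that this pair should get only a mild push. It thought the methyl group on C5 would enrich the diene just a little. It thought the ortho chlorine on the aryl ring would lower the carbonyl energy just a little.

The step drawn here, read from left to right, is a hetero-Diels-Alder reaction of a diene with a heterodienophile.

Partner A is `[CH2:6]=[CH:4]/[CH:3]=[CH:5]\C`, which bears C3, C4, C5 and C6, and partner B is `[O:7]=[CH:2]c1ccccc1Cl`, which bears C2 and O7.

I read the drawing before I touch anything else. C5 bears the methyl group. C2 is the aldehyde carbon, and the aryl ring on it carries chlorine in the ortho position. Two bonds form: C5-C2 and C6-O7. The product is a six-membered ring holding one oxygen. C3-C4 rises to a double bond. C5-C3 and C4-C6 each drop to a single bond. C2-O7 drops to a single bond as well. I commit to that map before any number.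

Now the forecast, one thread at a time. The forecaster expected no catalyst to help at the carbonyl oxygen. It reasoned that the barrier should therefore get little relief in the gas phase. The forecaster expected C5 to reach C2 ahead of the other end, since it thought the methyl group would make the C5 end richer, which is probably mistaken: a methyl group there tends to enrich the far end, C6. The forecaster reasoned that C5-C2 should be well on its way at the transition state. It argued that the oxygen end should be softer in its demand, and that C6-O7 should lag at a clearly greater distance. The forecaster assumed that the step would release energy modestly at best, so it concluded that the transition state should sit central on the path.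

I put those expectations aside and turn to the calculation. The located transition state has a single imaginary frequency of 536i cm-1. The path runs in one stage.

I take the carbon-carbon contact now. The optimised structure has a C5-C2 distance of 2.10 Å at the transition state. The forecast of 2.08 Å for C5-C2 proved 0.02 Å too short, which counts as a hit.

Then the carbon-oxygen contact. In the same structure I find a C6-O7 distance of 1.94 Å. The forecast of 2.38 Å for C6-O7 proved 0.44 Å too long.

I follow both contacts to the product, which has a C5-C2 distance of 1.55 Å at the product end of the path and a C6-O7 distance of 1.42 Å.

Distances alone will not do. I need a measure of bonding. Bond orders are Wiberg bond orders in the IAO basis and charges are IAO charges, at B3LYP-D3(BJ)/def2-SVP. How far have the new bonds come? The bond order of C5-C2 at the transition state, 0.44, and that of C6-O7, 0.43, are about the same. Along partner A I read C3-C4 with a bond order of 1.48 at the transition state, C5-C3 with a bond order of 1.34 and C4-C6 with a bond order of 1.40. The carbonyl side of partner B has C2-O7 with a bond order of 1.38. I go back to the new bonds. C5-C2 stands at 46% of its change in bond order, and C6-O7 stands at 44% of its change in bond order. At the transition state, C5-C2 and C6-O7 are about equally far along. I note a synchronicity of 0.99 at the transition state. The two forming bonds have made 45% of their change in bond order on average at the transition state. The blind forecast that the transition state would be central holds: the transition state is central.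

Now the energies. The level is ωB97M-V/def2-TZVP//B3LYP-D3(BJ)/def2-SVP in the gas phase, the energies are given in electronic energy with zero-point energy and a barrier is counted from the separated molecules, unless something else is named.

I start with the price of reshaping the partners. The electronic distortion energy of partner B at B3LYP-D3(BJ)/def2-SVP in the gas phase, 13.1 kcal/mol, is smaller than that of partner A, 34.3 kcal/mol. The two partners, once bent, meet with an electronic interaction energy of -25.5 kcal/mol between the two distorted partners at the transition state at B3LYP-D3(BJ)/def2-SVP in the gas phase. For the frontier orbitals, the gap from the HOMO of partner B to the LUMO of partner A at B3LYP-D3(BJ)/def2-SVP, 6.4 eV, is larger than the gap from the HOMO of partner A to the LUMO of partner B at B3LYP-D3(BJ)/def2-SVP, 4.1 eV. The balance of the whole step is a -21.1 kcal/mol reaction energy between the separate, relaxed molecules of the two sides, in electronic energy with zero-point energy at ωB97M-V/def2-TZVP//B3LYP-D3(BJ)/def2-SVP in the gas phase.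

One question stays open: how high is the climb? Keeping the structures of the saddle point and of the minima on both sides as B3LYP-D3(BJ)/def2-SVP gave them, the barrier in electronic energy with zero-point energy above the separated molecules in the gas phase is 24.0 kcal/mol at B3LYP-D3(BJ)/def2-SVP, 29.7 kcal/mol at ωB97X-D/6-311+G(d,p), 27.6 kcal/mol at ωB97X-D/def2-SVP, 31.4 kcal/mol at ωB97X-D/def2-TZVP and 29.2 kcal/mol at ωB97M-V/def2-TZVP. The blind forecast of 32.0 kcal/mol for the barrier in electronic energy with zero-point energy above the separated molecules at ωB97M-V/def2-TZVP//B3LYP-D3(BJ)/def2-SVP in the gas phase proved 2.8 kcal/mol too high.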